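Which bonds have to be made, and which broken, to get from one side to the other of `C[C:1]#[N+:6][CH2-:4].FC(F)(F)[C:9]#[CH:3]>>C[C:1]1=[N:6][CH2:4][C:9](C(F)(F)F)=[CH:3]1`?

As drawn, from left to right, this step is a 1,3-dipolar cycloaddition of a nitrile ylide to an alkyne.

Two bonds form. C1-C3 joins the methyl-bearing end of the ylide to the hydrogen-bearing carbon of the alkyne, and C4-C9 joins the methylene end of the ylide to the alkyne carbon that bears the trifluoromethyl group. No pair of atoms bonded on the left stands apart on the right, so no bond breaks outright.

Which bonds are drawn with a new multiplicity? C3-C9 is triple in the alkyne and double in the product. The bond between the ylide's nitrogen and its methyl-bearing carbon is also drawn triple on the left and double on the right.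

What are the two molecules on the left? The nitrile ylide has C1, N6 and C4 as a chain, with a formal plus charge on N6 and a formal minus charge on C4. The other molecule is a terminal alkyne, drawn without formal charges.

What stands on the right? There is one molecule, a ring of five atoms with one nitrogen among them, and it is drawn without formal charges.

In this class two molecules become one; energies, geometries and harmonic frequencies alike come from B3LYP-D3(BJ)/def2-SVP, gas phase; for both reaction energies the reactant side's energy is taken off the product side's: a difference between the separate, relaxed molecules of the two sides; 298.15 K, every species an ideal gas at 1 atm. This step has an electronic reaction energy of -101.1 kcal/mol; in free energy it stands at -82.8 kcal/mol: a correction of +18.3 kcal/mol. Two molecules end as one, so free motion has turned into vibration: the entropy term alone comes to +14.1 kcal/mol; beside the entropy term stands +4.2 kcal/mol of zero-point energy and thermal enthalpy. For the 22,021 computed steps of whatever class in which two molecules become one, the largest with 28 non-hydrogen atoms, the median of the corrections is +18.1 kcal/mol and four in five fall between +16.1 kcal/mol and +19.7 kcal/mol; a step of an unknown class can go by this: add 18.1 kcal/mol to its electronic reaction energy, give or take 2.0 kcal/mol. The margin is too narrow for some kinds of joining, though, whose correction is only about 15 kcal/mol. +19.5 kcal/mol is the median correction of 296 counted steps of this one class; four in five of them lie from +18.7 kcal/mol to +20.5 kcal/mol; this step's own correction lies under that range. The class's rule gives a further step's reaction energy in free energy as its electronic reaction energy plus 19.5 kcal/mol, give or take 1.0 kcal/mol (how far that range reaches from its median); such a margin covers the correction alone and says nothing of how accurate either reaction energy is. On this step the coarser rule gives -83.0 kcal/mol against -82.8 kcal/mol computed: 0.2 kcal/mol apart, inside the coarser rule's margin of 2.0 kcal/mol. By the class's median, -101.1 kcal/mol plus 19.5 kcal/mol, the estimate for this step is -81.6 kcal/mol: a gap of 1.2 kcal/mol to the computed -82.8 kcal/mol, outside the class's margin of 1.0 kcal/mol; here the coarser rule comes nearer.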